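How does the barrier of this step differ between two kinds of calculation, and what do I allow for on a next step of its class?

Let us begin with what is drawn, a benzyl group on one reacting carbon and a bare methylene end on the other: `c1ccc(C[CH2:11]/[CH:5]=[CH:7]\[CH:4]=[CH:9]/[CH:10]=[CH2:2])cc1>>c1ccc(C\[CH:11]=[CH:5]/[CH:7]=[CH:4]\[CH:9]=[CH:10]/[CH3:2])cc1`. As drawn, from left to right, this step is a [1,7]-sigmatropic hydrogen shift.

The reactant is an open chain of seven carbons, running C11, C5, C7, C4, C9, C10, C2, with three double bonds that alternate with single bonds: C5-C7, C4-C9 and C10-C2. The two inner double bonds, C5-C7 and C4-C9, are drawn cis. C11 is the saturated end of the chain. It carries the benzyl group, the hydrogen H11, a second hydrogen, and C5. C2 stands at the other end as a methylene carbon, double-bonded to C10. The five carbons between these ends, C5, C7, C4, C9 and C10, each carry one hydrogen and no other group.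

Now the bonds. The H11-C11 bond breaks and the H11-C2 bond forms, and with that H11 has passed from one end of the chain to the other. C5-C7, C4-C9 and C10-C2 each drop to a single bond, while C11-C5, C7-C4 and C9-C10 each rise to a double bond. The phenyl ring and the methylene next to C11 take no part in these changes. In the product, C2 is a methyl group that bears the former H11, C11 bears the benzyl group and one hydrogen, and all three double bonds are drawn cis.

The geometries come from B3LYP-D3(BJ)/def2-SVP; the barriers, electronic energies in the gas phase, count from the reactant at its lowest located minimum. From B3LYP/def2-SVP to B3LYP-D3(BJ)/def2-SVP this step's barrier goes from 25.8 kcal/mol to 23.2 kcal/mol: by -2.6 kcal/mol. Over 151 steps of the class, computed alike, that change has a median of -2.3 kcal/mol; its middle eight tenths run from -5.0 kcal/mol to -0.9 kcal/mol: this step lies inside that span. Add the class's median to a barrier at B3LYP/def2-SVP: in eight of ten or more of these steps the sum lay within 2.7 kcal/mol of the barrier at B3LYP-D3(BJ)/def2-SVP; on a next step of the class allow for as much. For this step too the sum came within the allowance: 23.5 kcal/mol, 0.3 kcal/mol from its barrier at B3LYP-D3(BJ)/def2-SVP.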